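Two bonds have to be made in `Br[C:3]#[N+:7][O-:9].CO[C:5]1=[CH:8]CCCC1=O>>CO[C@@:5]12C(=O)CCC[C@@H:8]1[C:3](Br)=[N:7][O:9]2`: C3-C8 and O9-C5. The step drawn here, read from left to right, is a 1,3-dipolar cycloaddition of a nitrile oxide to an alkene. Nothing has to be broken outright. Two drawn multiple bonds give up order instead: C8-C5 drops to a single bond, and C3-N7, triple in the nitrile oxide, is a double bond in the product.

Take the molecules one at a time. The nitrile oxide is the small one: C3 carries a bromine atom and is otherwise joined only to N7, N7 carries the formal positive charge, and O9, on N7, carries the formal negative charge. So the chain C3, N7, O9 takes the new bonds at its two ends, C3 and O9. The other partner is a six-membered ring with a ketone and one ring double bond, between C5 and C8. C5 carries a methoxy group and is joined directly to the ketone carbon. C8 carries one hydrogen, and three methylene groups in a row lead from it round to the ketone carbon. The two ends of the alkene differ, and the drawing pairs them in one way: C3 goes to C8, the end with the hydrogen, and O9 goes to C5, the end with the methoxy group. The ketone and the methoxy group keep all their own bonds.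

New in the product is a ring through C3, N7, O9, C5 and C8, fused to the six-membered ring along C8-C5. C5 now bears O9, the methoxy oxygen, the ketone carbon and C8, and no hydrogen. C8 keeps its hydrogen and now bears C3. C3 keeps its bromine beside its double bond to N7. The formal charges are gone, and C5 and C8 are stereocentres as drawn.

The geometries come from B3LYP-D3(BJ)/def2-SVP; the barriers, electronic energies in the gas phase, count from the complex of the two partners. The two molecules first bind to a complex that lies 6.2 kcal/mol below them at B3LYP-D3(BJ)/def2-SVP; from the separated molecules the saddle point stands at 0.4 kcal/mol: the barriers here count from the complex, where the climb starts. Keep basis-set superposition in mind: with a double-zeta basis, partners that sit close use each other's basis functions, so the complex and the saddle point both come out a few kcal/mol too low relative to the separated molecules. 6.6 kcal/mol at B3LYP-D3(BJ)/def2-SVP, 7.2 kcal/mol at B3LYP-D3(BJ)/def2-TZVP: this step's barrier moves by +0.6 kcal/mol between the two. In its class, 1,474 steps computed alike, the same change comes to +0.7 kcal/mol in the median and to between +0.1 kcal/mol and +1.2 kcal/mol in eight of ten: this step lies inside that span. Add the class's median to a barrier at B3LYP-D3(BJ)/def2-SVP: in eight of ten or more of these steps the sum lay within 0.6 kcal/mol of the barrier at B3LYP-D3(BJ)/def2-TZVP; on a next step of the class allow for as much. This step's own sum, 7.3 kcal/mol, misses its barrier at B3LYP-D3(BJ)/def2-TZVP by 0.1 kcal/mol: within the allowance; taken as it is, the barrier at B3LYP-D3(BJ)/def2-SVP misses that at B3LYP-D3(BJ)/def2-TZVP by 0.6 kcal/mol; this step is one of the 1,474 steps counted.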